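I begin with the drawing, `C[C:4]#[N+:9][CH2-:5].COC(=O)O[CH:1]=[CH2:2]>>COC(=O)O[C@H:1]1[CH2:5][N:9]=[C:4](C)[CH2:2]1`, and with what sits on each reacting atom. In the first molecule, C4 carries a methyl group and is triple-bonded to N9. N9 bears the positive charge. C5 is a methylene end on N9, and it bears the negative charge. In the second molecule, C1 carries the oxygen of the methyl carbonate group. C2 is the methylene end of the double bond, with hydrogens alone on it. Now the bonds. C4 has to reach C2, and C5 has to reach C1. So C4-C2 forms, and C5-C1 forms in the same step. C2-C1 drops to a single bond, and C4-N9 drops to a double bond. The product holds a ring of five atoms, with the carbonate group on C1 and the methyl group on C4.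

As drawn, from left to right, this step is a 1,3-dipolar cycloaddition of a nitrile ylide to an alkene.

Next, the source of the structures. The saddle point and the minima on both sides were optimised at B3LYP-D3(BJ)/def2-SVP. Every other level is a single point on those geometries. That leaves me three questions. How high is the barrier at each level? What is the reaction energy at each level? How large is each shift against the geometry's own level? I settle the convention now. Read every energy as electronic energy at B3LYP-D3(BJ)/def2-SVP in the gas phase unless the sentence names something else, and every barrier as measured from the separated molecules.

I start at home, with the level of the geometry. The saddle point gives a barrier in electronic energy above the separated molecules at B3LYP-D3(BJ)/def2-SVP in the gas phase that comes to 3.2 kcal/mol. Between the two ends of the step I write down a reaction energy of -73.0 kcal/mol in electronic energy between the separate, relaxed molecules of the two sides at B3LYP-D3(BJ)/def2-SVP in the gas phase.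

Now the single points, one level at a time. What does M06-2X/6-311+G(d,p) give for the barrier? I get a barrier in electronic energy above the separated molecules at M06-2X/6-311+G(d,p)//B3LYP-D3(BJ)/def2-SVP in the gas phase that comes to 4.6 kcal/mol. The two ends of the step are separated by a reaction energy of -79.1 kcal/mol in electronic energy between the separate, relaxed molecules of the two sides at M06-2X/6-311+G(d,p)//B3LYP-D3(BJ)/def2-SVP in the gas phase. I note the shift for this one before I move on. In electronic energy in the gas phase, the change from B3LYP-D3(BJ)/def2-SVP to M06-2X/6-311+G(d,p)//B3LYP-D3(BJ)/def2-SVP raises the barrier, counted from the separated molecules, by 1.4 kcal/mol.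

I go on to ωB97M-V/def2-TZVP. The calculation has a barrier in electronic energy above the separated molecules at ωB97M-V/def2-TZVP//B3LYP-D3(BJ)/def2-SVP in the gas phase that comes to 6.0 kcal/mol. For the ends of the step I take a reaction energy of -80.5 kcal/mol in electronic energy between the separate, relaxed molecules of the two sides at ωB97M-V/def2-TZVP//B3LYP-D3(BJ)/def2-SVP in the gas phase. And the shift here? In electronic energy in the gas phase, the change from B3LYP-D3(BJ)/def2-SVP to ωB97M-V/def2-TZVP//B3LYP-D3(BJ)/def2-SVP raises the barrier, counted from the separated molecules, by 2.8 kcal/mol.

One level remains, ωB97X-D/def2-TZVP. The saddle point now comes out with a barrier in electronic energy above the separated molecules at ωB97X-D/def2-TZVP//B3LYP-D3(BJ)/def2-SVP in the gas phase that comes to 7.1 kcal/mol. The ends of the step stand apart by a reaction energy of -78.2 kcal/mol in electronic energy between the separate, relaxed molecules of the two sides at ωB97X-D/def2-TZVP//B3LYP-D3(BJ)/def2-SVP in the gas phase. I close the list with its shift. In electronic energy in the gas phase, the change from B3LYP-D3(BJ)/def2-SVP to ωB97X-D/def2-TZVP//B3LYP-D3(BJ)/def2-SVP raises the barrier, counted from the separated molecules, by 3.9 kcal/mol.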